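`O=[C:7]1[CH2:5][C@@:3](c2ccncc2)(C(F)(F)F)[O:8]1`

The bonds that have to be broken are C5-C7 and C3-O8, and the drawing of the step carries their labels: `O=[C:7]1[CH2:5][C@@:3](c2ccncc2)(C(F)(F)F)[O:8]1>>O=[C:7]=[O:8].FC(F)(F)[C:3](c1ccncc1)=[CH2:5]`. The step drawn here, read from left to right, is a loss of carbon dioxide from a beta-lactone ([2+2] cycloreversion to an alkene).

The left side is one molecule, `O=[C:7]1[CH2:5][C@@:3](c2ccncc2)(C(F)(F)F)[O:8]1`. Its ring has four members, three carbons and one oxygen. Within that ring, C7 is the carbonyl carbon of the lactone, and O8 is the ring oxygen that joins it to C3. C5 is a methylene carbon bonded to both C7 and C3. C3 is a stereocentre and bears no hydrogen: besides its bonds to O8 and C5, it carries a trifluoromethyl group and a pyridine ring attached through the carbon opposite the ring nitrogen.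

The right side is two separate molecules. One is carbon dioxide, `O=[C:7]=[O:8]`, in which C7 holds its carbonyl oxygen and O8. The other is the alkene `FC(F)(F)[C:3](c1ccncc1)=[CH2:5]`, with C3 and C5 as its two double-bonded carbons and C5 as its terminal methylene. On the product side C3 is an alkene carbon and no stereocentre. C5-C3 rises to a double bond, and O8-C7 rises to a double bond. Both of these double bonds stand between atoms already bonded in the ring, and no bond joins two atoms that were apart on the left side.

A reaction energy here is the product side's energy less the reactant side's, taken between the separate, relaxed molecules of the two sides; the class is one in which one molecule becomes two; a single level serves throughout, B3LYP-D3(BJ)/def2-SVP in the gas phase, for geometries and harmonic frequencies too; free energies are for ideal gases at 298.15 K, each species at 1 atm. This step has an electronic reaction energy of -10.7 kcal/mol; in free energy it stands at -23.8 kcal/mol: a correction of -13.1 kcal/mol. The entropy term alone comes to -11.7 kcal/mol: two molecules move and turn freely where one did, and what was vibration is now free motion; beside the entropy term stands -1.4 kcal/mol of zero-point energy and thermal enthalpy. For the 8,144 computed steps of whatever class in which one molecule becomes two, the largest with 24 non-hydrogen atoms, the median of the corrections is -15.1 kcal/mol and four in five fall between -17.1 kcal/mol and -13.3 kcal/mol; for a step whose class is not counted, that gives: electronic reaction energy less 15.1 kcal/mol, margin 2.0 kcal/mol. The margin is too narrow for some kinds of splitting, though, which take off about 18 kcal/mol. Within the class, over 172 counted steps, the correction has its median at -13.4 kcal/mol; -14.3 kcal/mol to -13.1 kcal/mol holds four of five; this step's own correction lies at the upper end of that range. For a further step of the class: take 13.4 kcal/mol off its electronic reaction energy to obtain the one in free energy; margin 0.9 kcal/mol, as far as that range reaches from the median; the two margins come from how far the corrections scatter; the error of the level itself is in neither. Here the rule by the count of molecules yields -25.8 kcal/mol and the calculation -23.8 kcal/mol: a gap of 2.0 kcal/mol, inside that rule's margin of 2.0 kcal/mol. The class's rule, worked likewise: -10.7 kcal/mol less 13.4 kcal/mol gives -24.1 kcal/mol, 0.3 kcal/mol from the computed -23.8 kcal/mol, inside the class's margin of 0.9 kcal/mol; of the two the class's rule lands nearer.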